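Here is my step, `[H]/[N:4]=[C:8](C)\[C:3](C)=[CH:5]\O>>C[C:8]1=[C:3](C)[CH:5](O)[NH:4]1`: which bonds change in it, and how far does its barrier move between two kinds of calculation?

Begin with the bonds. C5-N4 has to be made, while C3-C5, C8-C3 and C8-N4 each have to change their order.

Its class: steps of two public data sets, computed anew, in which bonds between the same elements form, break and change their order in the same pattern.

Now let us put a molecule behind those labels. The reactant `[H]/[N:4]=[C:8](C)\[C:3](C)=[CH:5]\O` is an open chain whose backbone runs N4, C8, C3, C5. N4 is an imine nitrogen: it bears one hydrogen and is doubly bonded to C8. C8 carries a methyl group and is singly bonded to C3. C3 carries a second methyl group and is doubly bonded to C5. C5 bears one hydrogen and a hydroxyl group, so this end of the chain is an enol. The chain therefore holds two double bonds, one on each side of C8-C3, and its two end atoms are N4 and C5.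

Those two end atoms are the ones that become joined, as C5-N4 forms. C3-C5 drops to a single bond, C8-N4 drops to a single bond, and C8-C3 rises to a double bond. At the saddle point the reacting atoms form a ring of four atoms. Nothing leaves the molecule, and the methyl groups and the hydroxyl group stay on the carbons that carried them.

The product `C[C:8]1=[C:3](C)[CH:5](O)[NH:4]1` is new in its ring of four atoms, closed by C5-N4, with one double bond in that ring at C8-C3. N4 now bears its hydrogen and two ring carbons, and C5 bears its hydrogen and the hydroxyl group beside its two ring bonds.

Both barriers are electronic energies in the gas phase, counted from the minimum at the reactant end of the path, on geometries from B3LYP-D3(BJ)/def2-SVP. At M06-2X/def2-TZVP this step's barrier is 45.8 kcal/mol, at ωB97M-V/def2-TZVP 44.1 kcal/mol: a move by -1.7 kcal/mol. Among the 261 steps of its class computed alike the median move is -1.6 kcal/mol; between -2.2 kcal/mol and -1.2 kcal/mol lie eight of ten: this step lies inside that span. A next step of this class computed alike: its barrier at M06-2X/def2-TZVP plus the class's median, give or take 0.6 kcal/mol, is what to expect at ωB97M-V/def2-TZVP: it held in eight of ten or more of these steps. This step's own sum, 44.2 kcal/mol, misses its barrier at ωB97M-V/def2-TZVP by 0.1 kcal/mol: within the allowance; taken as it is, the barrier at M06-2X/def2-TZVP misses that at ωB97M-V/def2-TZVP by 1.7 kcal/mol; this step is one of the 261 steps counted.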